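Student: Here is the reaction, `CC/[N:8]=[C:1](\C(C)C)[N:4](C)[C:5](C)=O>>CC[N:8](/[C:1](C(C)C)=[N:4]/C)[C:5](C)=O`. Which bonds have to be made and broken, and how high is the barrier?

Tutor: C5-N8 has to form and C5-N4 has to break, so there is one new bond and one lost bond. Let us take the structures slowly, one atom at a time. C5 is the carbonyl carbon of the acetyl group, and it keeps its oxygen and its methyl group on both sides of the arrow. On the left, C5 is attached to N4, and N4 also holds a methyl group and a single bond to C1. C1 bears the isopropyl group and a double bond to N8, and N8 carries the ethyl group. The left-hand structure therefore has one nitrogen with three single bonds and one nitrogen with a double bond.

Now read the right-hand structure in the same way. The acetyl group stands on N8, which holds the ethyl group, C5 and C1 by three single bonds. N4 keeps its methyl group and is tied to C1 by a double bond. The two nitrogens have traded roles, and two further bonds answer to that trade: N4-C1 rises to a double bond and C1-N8 drops to a single bond. C1 keeps its isopropyl group and is bonded to both nitrogens on both sides of the arrow. N4 and N8 are both bonded to C1, so C5 travels between two nitrogens separated by one carbon. The atoms on the left are the atoms on the right, and neither side carries a formal charge. The step has one saddle point between those two structures.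

No structure was relaxed in a solvent: each number there rests on single points at the gas-phase geometries and is set against the gas phase; energies are electronic, at B3LYP-D3(BJ)/def2-SVP, the barrier counted from the minimum at the reactant end of the path; 0.5 kcal/mol or less counts as about the same.

The calculation finds a barrier of 26.7 kcal/mol in the gas phase for this step.

C5 is the atom that changes partners here.

The conductor-like model lowers the barrier by 2.8 kcal/mol in acetonitrile and lowers it by 1.4 kcal/mol in toluene.

SMD lowers the barrier by 2.6 kcal/mol in acetonitrile and lowers it by 1.5 kcal/mol in toluene.

The conductor-like model and SMD lie within 0.5 kcal/mol of each other in the barrier, for each solvent.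

By charge is meant the IAO charge.

The labelled atoms are C1, the carbon bearing the isopropyl group, N4, the nitrogen bearing the methyl group, N8, the nitrogen bearing the ethyl group, and C5, the acetyl carbon; at them C5-N8 forms, C5-N4 breaks, N4-C1 rises to a double bond and C1-N8 drops to a single bond.

At the transition state the labelled atoms bear about as much charge, signs aside, as at the reactant end of the path.

Of every 100 steps computed alike whose labelled atoms bear about as much charge, signs aside, at the transition state, acetonitrile in the conductor-like model lowers the barrier in 51, leaves it about the same in 33 and raises it in 16: this step is one of the 51 with the lower barrier; in SMD acetonitrile lowers this step's barrier.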